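I look at `CC[n:2]1[n:5][c:8](C(C)C)[o:1][c:9]1=O>>CC[N-:2][N+:5]#[C:8]C(C)C.O=[C:9]=[O:1]` and list the bonds that have to go. C8-O1 has to break. N2-C9 has to break. No bond has to be made between atoms that start unbonded.

As drawn, from left to right, this step is a loss of carbon dioxide from a 1,3,4-oxadiazol-2(3H)-one to a nitrile imine.

Now I read the structures. The reactant `CC[n:2]1[n:5][c:8](C(C)C)[o:1][c:9]1=O` is a five-membered ring of two nitrogens, two carbons and one oxygen. The ethyl group stands on N2. The isopropyl group stands on C8. C9 carries the ring oxygen O1 and a carbonyl oxygen. With both bonds broken, C9 leaves with its two oxygens as `O=[C:9]=[O:1]`. C9-O1 rises to a double bond. What remains is `CC[N-:2][N+:5]#[C:8]C(C)C`. There N2 carries the negative charge and N5 the positive one. C8-N5 is drawn there as a triple bond.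

That settles the drawing. Now the energy. How high is the saddle point between these structures? And how far does that number differ from one level to another?

The saddle point and the minima on both sides were optimised at B3LYP-D3(BJ)/def2-SVP. I call that the geometry's own level. Every other level here is a single point on those same structures. The setting, unless another is named: electronic energy, B3LYP-D3(BJ)/def2-SVP, the gas phase, with a barrier measured from the reactant at its lowest located minimum.

I take the shifts before any barrier. I begin with the level whose name differs only in its basis set. From B3LYP-D3(BJ)/def2-SVP to B3LYP-D3(BJ)/6-31G(d)//B3LYP-D3(BJ)/def2-SVP the barrier, counted from the reactant at its lowest located minimum, moves by 0.6 kcal/mol: the two values count as about the same; both barriers are in electronic energy in the gas phase. Next come the two levels that share a functional with each other. From B3LYP-D3(BJ)/def2-SVP to M06-2X/6-311+G(d,p)//B3LYP-D3(BJ)/def2-SVP the barrier, counted from the reactant at its lowest located minimum, rises by 2.3 kcal/mol; both barriers are in electronic energy in the gas phase. I stay with that functional and take its other basis set. From B3LYP-D3(BJ)/def2-SVP to M06-2X/def2-TZVP//B3LYP-D3(BJ)/def2-SVP the barrier, counted from the reactant at its lowest located minimum, rises by 3.0 kcal/mol; both barriers are in electronic energy in the gas phase. One level remains, with the basis set of the geometry's own level and another functional. From B3LYP-D3(BJ)/def2-SVP to ωB97X-D/def2-SVP//B3LYP-D3(BJ)/def2-SVP the barrier, counted from the reactant at its lowest located minimum, rises by 6.4 kcal/mol; both barriers are in electronic energy in the gas phase.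

Now the barriers themselves, in the same order of levels, opening with the geometry's own. With the saddle point and the minima on both sides kept as optimised at B3LYP-D3(BJ)/def2-SVP, the barrier in electronic energy above the reactant at its lowest located minimum in the gas phase comes to 53.5 kcal/mol at B3LYP-D3(BJ)/def2-SVP, 54.1 kcal/mol at B3LYP-D3(BJ)/6-31G(d), 55.8 kcal/mol at M06-2X/6-311+G(d,p), 56.5 kcal/mol at M06-2X/def2-TZVP and 59.9 kcal/mol at ωB97X-D/def2-SVP.

What about the two sides as separate molecules? I keep the same order once more. I open with a reaction energy of 50.7 kcal/mol in electronic energy between the separate, relaxed molecules of the two sides at B3LYP-D3(BJ)/def2-SVP in the gas phase. The next entry is a reaction energy of 50.5 kcal/mol in electronic energy between the separate, relaxed molecules of the two sides at B3LYP-D3(BJ)/6-31G(d)//B3LYP-D3(BJ)/def2-SVP in the gas phase. Then I come to a reaction energy of 53.1 kcal/mol in electronic energy between the separate, relaxed molecules of the two sides at M06-2X/6-311+G(d,p)//B3LYP-D3(BJ)/def2-SVP in the gas phase. Its partner level brings a reaction energy of 52.4 kcal/mol in electronic energy between the separate, relaxed molecules of the two sides at M06-2X/def2-TZVP//B3LYP-D3(BJ)/def2-SVP in the gas phase. I close the row with a reaction energy of 57.9 kcal/mol in electronic energy between the separate, relaxed molecules of the two sides at ωB97X-D/def2-SVP//B3LYP-D3(BJ)/def2-SVP in the gas phase.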